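Which bonds change in the step `C[C:7]1=[CH:10][CH2:9][S:8](=O)(=O)[CH2:1][CH:5]=[C:3]1c1ccncc1>>C/[C:7]([CH:10]=[CH2:9])=[C:3](\c1ccncc1)[CH:5]=[CH2:1].O=[S:8]=O`, and what is its barrier in each of two kinds of calculation, set among the steps of its class? Two bonds have to be broken, C9-S8 and C1-S8, and no link between separate atoms has to be made; every other change is one of bond order along the carbon chain. As drawn, from left to right, this step is a cheletropic loss of sulfur dioxide from a 2,7-dihydrothiepine 1,1-dioxide to a hexa-1,3,5-triene whose middle double bond is cis along the chain. In the triene that forms, the chain runs cis through the middle double bond, so the two other groups on that bond, one of them a methyl group, stand cis to each other; whether the bond is labelled E or Z depends only on the priority ranks of its groups.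

The reactant `C[C:7]1=[CH:10][CH2:9][S:8](=O)(=O)[CH2:1][CH:5]=[C:3]1c1ccncc1` is a ring of seven atoms, running S8, C1, C5, C3, C7, C10, C9 and back to S8. S8 carries two oxygen atoms by double bonds and stands between two methylene carbons, C1 and C9. C5 and C10 each bear one hydrogen, and they belong to the two ring double bonds, C3-C5 and C10-C7. C3 bears a pyridine ring, joined through the carbon opposite its nitrogen, and C7 bears the methyl group. The single bond C7-C3 links the two alkene units.

S8 departs with its two oxygen atoms as sulfur dioxide, `O=S=O`, and the ring opens. In the carbon chain, C3-C5 drops to a single bond and C10-C7 drops to a single bond. C5-C1 rises to a double bond, C7-C3 rises to a double bond and C9-C10 rises to a double bond. C1 and C9 are now the methylene ends of the open chain `C=C/C(C)=C(\C=C)c1ccncc1`, each bonded to one carbon and two hydrogens.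

Geometries from B3LYP-D3(BJ)/def2-SVP; on them electronic energies in the gas phase, barriers from the reactant at its lowest located minimum. From B3LYP/def2-SVP to B3LYP-D3(BJ)/def2-SVP this step's barrier goes from 21.7 kcal/mol to 23.3 kcal/mol: by +1.6 kcal/mol. Its class, 109 steps computed alike, has a median of +1.6 kcal/mol for that change, with eight of ten from +0.8 kcal/mol to +1.8 kcal/mol: this step lies inside that span. For a next step of this class computed alike, add the class's median to its barrier at B3LYP/def2-SVP and allow 0.8 kcal/mol either way for the barrier at B3LYP-D3(BJ)/def2-SVP: in the class itself that held for eight of ten or more of the steps. With nothing added this step's barriers at B3LYP/def2-SVP and at B3LYP-D3(BJ)/def2-SVP lie 1.6 kcal/mol apart; the class's median added gives a sum of 23.3 kcal/mol, 0.0 kcal/mol away: within the allowance. The 109 steps counted include this step. This step's barrier is better taken from ωB97M-V/def2-TZVP, which on the same geometries gives 40.1 kcal/mol.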